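How high is the barrier for a saturated ring that carries a long arm opposite its nitrogen? The drawing is `c1cccc(N(C([CH2:8][CH:4]2[CH2:6][CH2:3][NH:1][CH2:2][CH2:7]2)=O)C(C)=O)c1-c1ccc(cc1)Cl`. The moving part is the ring C7-C2-N1-C3-C6-C4, closed by the bond from C4 to C7. No bond forms or breaks: this is a piperidine ring passing out of its chair. N1 bears H1, and C4 bears the methylene C8, which leads through a carbonyl to an imide nitrogen carrying an acetyl group and a biaryl with chlorine on its outer ring. The energies and geometries are those of OrbMol v2, a neural network potential. The chair is the one in which H1 on N1 is axial and C8 on C4 is axial.

The forecaster began from cyclohexane, whose chair had to pass through a strained half-chair-like geometry with eclipsed bonds to reach a twist-boat, and judged that N1 softened the torsions around itself a little, as it carried a small H1 and a lone pair in place of a second hydrogen. The main point, in the forecaster's view, was that the start was not the best chair, with C8 on C4 crowding the axial hydrogens on C3 and C2. The forecaster reasoned that leaving the chair relieved much of this, as C8 could take a roughly isoclinal position in the twist-boat, and placed both the barrier and the end-minus-start energy below the parent values. Axial H1 was judged cheap, and no inversion at nitrogen was thought necessary. The imide and biaryl portion beyond C8 was expected to rotate away and add little to the barrier, though its dispersion contact with the ring at the start might offset a part of the relief. The forecaster also supposed that, with C8 and N1 nearer across the ring in the twist-boat, the carbonyl on C8 might gain a weak attraction to H1 and help the end a little. On that reasoning the forecaster committed to figures for the barrier and the end state.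

Gas-phase electronic energy is meant, measured from the starting form, unless noted. The calculation places a saddle point 8.6 kcal/mol above the start in electronic energy. The path was traced from one initial conformer. The guess for the barrier in electronic energy, 9.3 kcal/mol, came out 0.7 kcal/mol too high. The same crossing costs 8.3 kcal/mol as the free energy of activation at 298 K (low modes treated after Grimme). A chair stands at the start and a twist-boat at the end. The second minimum sits 2.9 kcal/mol above the first in electronic energy. The guess for end minus start in electronic energy, 3.9 kcal/mol, came out 1.0 kcal/mol too high. In free energy at 298 K, end minus start is 2.9 kcal/mol. In the twist-boat the path faces a barrier of 5.7 kcal/mol in electronic energy for the way back. The sum of the three bond angles at N1 moves from about 330° through 346° in the transition state to about 335°. The total pucker of the ring moves from 0.53 Å through 0.59 Å in the transition structure to 0.77 Å. The potential stands in for ωB97M-V with def2-TZVPD. A chair with an axial group need not be the lower of the ring's two chairs. This is the first leg of a ring inversion; the way on to the other chair was not computed.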